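The bonds at issue in `C/[N:1]=[C:4](\c1ccoc1)[N:6]=[N+:8]=[N-:9]>>C[n:1]1[c:4](-c2ccoc2)[n:6][n:8][n:9]1` are four. N1-N9 is the one new bond, and it joins the terminal nitrogen of the azide group to N1, the nitrogen that carries the methyl group. C4-N6, N1-C4 and N8-N9 stay in place and change in order. Nothing breaks. N1, C4, N6, N8 and N9 make up the five-membered ring of the drawn product, with the furan ring on C4 and the methyl group on N1. The step drawn here, read from left to right, is an azide-tetrazole ring closure.

The saddle point of this step and the minima on both sides were optimised at B3LYP-D3(BJ)/def2-SVP in the gas phase, and every other level taken up here is a single point on those geometries. How high is the barrier on these geometries, what is the reaction energy, and how far do the two numbers differ from level to level? Unless something else is named, an energy here is an electronic energy at B3LYP-D3(BJ)/def2-SVP in the gas phase, and a barrier is counted from the reactant at its lowest located minimum. For the geometry's own level, the calculation finds a barrier in electronic energy above the reactant at its lowest located minimum at B3LYP-D3(BJ)/def2-SVP in the gas phase that comes to 13.7 kcal/mol. Beside that barrier stands a -17.1 kcal/mol reaction energy in electronic energy between the separate, relaxed molecules of the two sides at B3LYP-D3(BJ)/def2-SVP in the gas phase.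

The basis set stays in place for the next level, B3LYP/def2-SVP. Its result for the saddle point is a barrier in electronic energy above the reactant at its lowest located minimum at B3LYP/def2-SVP//B3LYP-D3(BJ)/def2-SVP in the gas phase that comes to 14.1 kcal/mol. The step then carries a -16.9 kcal/mol reaction energy in electronic energy between the separate, relaxed molecules of the two sides at B3LYP/def2-SVP//B3LYP-D3(BJ)/def2-SVP in the gas phase. In electronic energy in the gas phase, the change from B3LYP-D3(BJ)/def2-SVP to B3LYP/def2-SVP//B3LYP-D3(BJ)/def2-SVP moves the barrier, counted from the reactant at its lowest located minimum, by 0.5 kcal/mol, which counts as about the same.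

Another basis set enters with B3LYP/6-31G(d). That single point yields a barrier in electronic energy above the reactant at its lowest located minimum at B3LYP/6-31G(d)//B3LYP-D3(BJ)/def2-SVP in the gas phase that comes to 12.6 kcal/mol. For the two sides of the step there is a -19.7 kcal/mol reaction energy in electronic energy between the separate, relaxed molecules of the two sides at B3LYP/6-31G(d)//B3LYP-D3(BJ)/def2-SVP in the gas phase. In electronic energy in the gas phase, the change from B3LYP-D3(BJ)/def2-SVP to B3LYP/6-31G(d)//B3LYP-D3(BJ)/def2-SVP lowers the barrier, counted from the reactant at its lowest located minimum, by 1.1 kcal/mol.

How does the saddle point stand with a third basis set, at B3LYP-D3(BJ)/def2-TZVP? The single point on the same structures comes out as a barrier in electronic energy above the reactant at its lowest located minimum at B3LYP-D3(BJ)/def2-TZVP//B3LYP-D3(BJ)/def2-SVP in the gas phase that comes to 14.2 kcal/mol. With it goes a -16.1 kcal/mol reaction energy in electronic energy between the separate, relaxed molecules of the two sides at B3LYP-D3(BJ)/def2-TZVP//B3LYP-D3(BJ)/def2-SVP in the gas phase. In electronic energy in the gas phase, the change from B3LYP-D3(BJ)/def2-SVP to B3LYP-D3(BJ)/def2-TZVP//B3LYP-D3(BJ)/def2-SVP moves the barrier, counted from the reactant at its lowest located minimum, by 0.5 kcal/mol, which counts as about the same.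

A different functional enters at the end of the series, with PBE0-D3(BJ)/def2-TZVP. The saddle point there has a barrier in electronic energy above the reactant at its lowest located minimum at PBE0-D3(BJ)/def2-TZVP//B3LYP-D3(BJ)/def2-SVP in the gas phase that comes to 14.3 kcal/mol. The two sides of the step stand at a -22.2 kcal/mol reaction energy in electronic energy between the separate, relaxed molecules of the two sides at PBE0-D3(BJ)/def2-TZVP//B3LYP-D3(BJ)/def2-SVP in the gas phase. In electronic energy in the gas phase, the change from B3LYP-D3(BJ)/def2-SVP to PBE0-D3(BJ)/def2-TZVP//B3LYP-D3(BJ)/def2-SVP moves the barrier, counted from the reactant at its lowest located minimum, by 0.6 kcal/mol, which counts as about the same.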